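`Fc1ccc([C:8]#[N+:1][O-:4])cc1.CC[C:6]#[CH:9]>>CC[c:6]1[o:4][n:1][c:8](-c2ccc(F)cc2)[cH:9]1`

`Fc1ccc([C:8]#[N+:1][O-:4])cc1.FC(F)(F)[C:6]#[CH:9]>>Fc1ccc(-[c:8]2[n:1][o:4][c:6](C(F)(F)F)[cH:9]2)cc1`

The two reactions drawn here belong to one class: read from left to right, each is a 1,3-dipolar cycloaddition of a nitrile oxide to an alkyne.

One group separates the two reactions: the ethyl member carries an ethyl group on C6 of the alkyne, and the trifluoromethyl member carries a trifluoromethyl group on that same atom. The nitrile oxide is the same molecule in both members. Its benzene ring is joined to C8 and bears a fluorine atom para to that link. C8 is triple-bonded to N1, which carries a formal positive charge, and N1 is bonded to O4, which carries a formal negative charge. Each alkyne is terminal: C6 and C9 are joined by a triple bond, and C9 bears a hydrogen atom. In both members two bonds form, C8-C9 and O4-C6, and no bond breaks as drawn. C8-N1 is drawn as a triple bond in the nitrile oxide and as a double bond in the product; C9-C6 is drawn as a triple bond in the alkyne and as a double bond in the product. The formal charges on N1 and O4 are absent from the products. The varied group stands directly on a reacting atom, C6, which is one end of the new O4-C6 bond. The products are isoxazoles, five-membered rings of O4, N1, C8, C9 and C6, with the fluorophenyl ring on C8, hydrogen on C9, and the ethyl or trifluoromethyl group on C6.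

Two barriers that lie 1.0 kcal/mol or less apart count as too close to call; the barriers are given in electronic energy, all of them at B3LYP-D3(BJ)/def2-SVP; a barrier means, for both members, the height above the separated molecules; no structure is optimised anew in the solvent model: the geometries are the gas-phase ones. The ethyl member comes to a barrier of 10.3 kcal/mol in the gas phase, the trifluoromethyl member to one of 9.0 kcal/mol, a gap of 1.3 kcal/mol with the trifluoromethyl member as the lower. For the ethyl member the barrier in a conductor-like polarizable continuum model of acetonitrile is 12.2 kcal/mol, for the trifluoromethyl member it is 9.6 kcal/mol; the gap is 2.6 kcal/mol, and the lower barrier is the trifluoromethyl member's. Set against the gas phase, the conductor-like model of acetonitrile moves the ethyl member's barrier by +1.9 kcal/mol and the trifluoromethyl member's by +0.6 kcal/mol; with its sign, as the trifluoromethyl member's barrier less the ethyl member's, the gap reads -1.3 kcal/mol and then -2.6 kcal/mol: a move of 1.3 kcal/mol. Over 182 counted pairs, made of 139 reactions of this class, a single barrier moves by a median of 2.0 kcal/mol, the gap of a pair by a median of 0.3 kcal/mol, signs left aside; eight of ten gaps stay within 0.9 kcal/mol; 99 of the pairs have a gap that is called in the gas phase: in the conductor-like model of acetonitrile the order is kept in 86 of these, turned round in none and too close to call in 13; the count takes in this pair too. When a further pair of the class is taken up, what the gap is in the gas phase serves as the estimate in the conductor-like model of acetonitrile, and eight of ten stay within 0.9 kcal/mol of that; a single barrier is another matter: its median move, 2.0 kcal/mol, is at least twice the gap's, 0.3 kcal/mol; what is counted is what the change of medium does to a pair's gap, not the error of the continuum model. The gap of this pair moves by 1.3 kcal/mol, which lies beyond the 0.9 kcal/mol that covers eight cases of ten; the trifluoromethyl member has the lower barrier in the gas phase and in the conductor-like model of acetonitrile alike: the order holds.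

How often such an estimate holds was counted on some computed cases of the class; for further cases it may hold less often.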